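`C[C@H:4]1[CH:6]=[C:9](C2OCCO2)[CH2:8][N:3]=[N:5]1`

On C4 sit a methyl group and one hydrogen, and C4 is a stereocentre. C9 carries a dioxolane group, joined through the carbon that lies between its two oxygens. C8 is a plain methylene group with two hydrogens, and C6 has one hydrogen. The reactant is `C[C@H:4]1[CH:6]=[C:9](C2OCCO2)[CH2:8][N:3]=[N:5]1`. Its main ring has six atoms, four carbons and two nitrogens. The dioxolane group is a second ring of five atoms, three carbons and two oxygens, attached to the main ring by one single bond. Walking round the main ring, N5 is bonded to C4, C4 to C6, a double bond joins C6 to C9, C9 is bonded to C8, C8 to N3, and a double bond joins N3 back to N5. The two nitrogens stand side by side in the ring, with the methyl-bearing C4 on N5 and the methylene carbon C8 on N3.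

In the reaction the ring comes apart: C4-N5 breaks, C8-N3 breaks, C4-C6 rises to a double bond, C9-C8 rises to a double bond, C6-C9 drops to a single bond, and N3-N5 rises to the triple bond of dinitrogen, `N#N`, which leaves. The organic product is the open-chain diene `[CH2:8]=[C:9](/[CH:6]=[CH:4]/C)C1OCCO1`, with C4, C6, C9 and C8 as its four-carbon chain. The methyl group remains on C4, now an end of the diene and a stereocentre no more, and the double bond there is drawn with the methyl group and C9 on opposite sides. C6 keeps its one hydrogen. The dioxolane group remains on C9, an inner carbon of the diene, right beside the methylene end at C8.

A card of this reaction's class is counted over 36 reactions that we have computed ourselves, each with a path that joins its two ends; each is, as drawn, a retro-Diels-Alder loss of dinitrogen from a 3,6-dihydropyridazine to a diene; all of them are computed here along the path that forms the new stereogenic double bond in the (E) form, start from a 3,6-dihydropyridazine with groups beside nitrogen and on the double bond, and vary in the group on a double-bond carbon of 3,6-dihydropyridazine, with a fixed methyl group on the saturated ring carbon on the far side of the double bond. Energies are electronic energies at ωB97M-V/def2-TZVP//B3LYP-D3(BJ)/def2-SVP in the gas phase; a barrier counts from the minimum at the reactant end of the path. From 11.6 kcal/mol to 12.9 kcal/mol run the middle eight tenths of the card's barriers; the median of all is 12.3 kcal/mol. With each member left out in turn, the median of the others misses its barrier by 0.5 kcal/mol on the mean and comes within two kcal/mol for 97% of them. For this reaction the estimate, the median of the other members, is 12.3 kcal/mol. Computed for this reaction itself, the barrier is 12.4 kcal/mol. This barrier lies inside the span in which eight of ten of the card's barriers lie. The estimate came out 0.1 kcal/mol too low, a miss smaller than the card's mean error of 0.5 kcal/mol. At the saddle point, for C4-N5 eight of ten of the card's reactions have 1.84 Å to 1.90 Å, the card estimates 1.88 Å, and the calculation gives 1.86 Å; for C8-N3 eight of ten of the card's reactions have 1.74 Å to 1.81 Å, the card estimates 1.77 Å, and the calculation gives 1.80 Å. The saddle point is early, judged by how far the bond changes have come.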